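Which bonds change, and between which labelled atoms, in the reaction `COC(=O)[C@:3]12O[C@H:5]([CH:9]=[CH:2]1)[C:6](C(F)(F)F)=[C:1]2C(F)(F)F>>COC(=O)[c:3]1o[cH:5][c:6](C(F)(F)F)[c:1]1C(F)(F)F.[CH:2]#[CH:9]`, and what margin belongs on the barrier of a further reaction of its class?

In the reactant, a methyl ester group stands on C3 and a single hydrogen on C5, a trifluoromethyl group stands on each of C1 and C6, and C2 and C9 each carry one hydrogen. As drawn, from left to right, this step is a retro-Diels-Alder loss of an alkyne from a 7-oxanorbornadiene to a furan.

C3 and C5 are the two bridgeheads of the bicycle, and three bridges link them: the oxygen atom, the two-carbon unit of C2 and C9, and the two-carbon unit of C1 and C6. C3 is bonded to the ester carbon, the oxygen, C2 and C1. C5 is bonded to its hydrogen, the oxygen, C9 and C6. As drawn, C9 and C2 share a double bond, and C1 and C6 share a double bond. The unit of C2 and C9 carries hydrogens alone, while the unit of C1 and C6 holds both trifluoromethyl groups, with C1 adjacent to the ester-bearing C3 and C6 adjacent to C5.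

Two bonds break: C3-C2 and C5-C9. These are the two bonds that tie the hydrogen-bearing bridge to the bridgeheads. No bond forms between atoms that were unbonded in the reactant. C9-C2 rises to a triple bond, C3-C1 rises to a double bond, C6-C5 rises to a double bond, and C1-C6 drops to a single bond. The remaining ring is the five-membered furan of the oxygen, C3, C1, C6 and C5, with C3 bearing the ester group, C1 and C6 a trifluoromethyl group each, and C5 its hydrogen; the alkyne carries one hydrogen on C2 and one on C9.

B3LYP-D3(BJ)/def2-SVP, gas phase, for energies, geometries and harmonic frequencies alike; in this class one molecule passes through the saddle point, and both barriers count from the reactant at its lowest located minimum. Added here is the change in zero-point energy, the energy that a molecule's vibrations keep even at absolute zero. 34.3 kcal/mol in electronic energy, 31.4 kcal/mol with zero-point energy: a correction of -2.9 kcal/mol. Four in five of 196 counted reactions of the class show a correction from -3.4 kcal/mol to -2.3 kcal/mol, median -2.9 kcal/mol. For a further reaction of the class: its electronic barrier less 2.9 kcal/mol, margin 0.6 kcal/mol: enough in at least four of five counted reactions. Here: 31.4 kcal/mol with the median correction, 31.4 kcal/mol by the calculation: 0.0 kcal/mol apart, inside the margin.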